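The groups on and next to the reacting atoms can be read straight off the structures of the step, drawn as `[OH+]=C([C:7](F)=[CH2:9])/[CH:1]=[CH:2]/c1ccccc1>>OC1=[CH:1][C@@H:2](c2ccccc2)[CH2:9][C+:7]1F`. As drawn, from left to right, this step is a Nazarov cyclisation. The reactant is a cation, and its formal positive charge is drawn on the oxygen of a protonated carbonyl group. The carbonyl carbon bears no label and carries two alkenyl arms. One arm begins at C7, which bears a fluorine atom and is doubly bonded to the methylene end C9. The other arm begins at C1, a carbon with one hydrogen that is doubly bonded to C2, and C2 bears a phenyl ring and one hydrogen. Across the C1-C2 double bond, the phenyl ring and the carbonyl carbon are drawn trans. The two ends of the chain are thus C9, with two hydrogens and no other substituent, and C2, with its phenyl ring. The fluorine atom stands on the carbon next to C9, and the protonated carbonyl carbon stands between C7 and C1.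

The new bond C9-C2 forms, and it joins the two ends of the chain. C9-C7 drops to a single bond, and C1-C2 drops to a single bond. No atom or group leaves the molecule. The product is again a cation, and it contains a five-membered carbocycle made up of the former carbonyl carbon, C1, C2, C9 and C7. The former carbonyl carbon now bears a hydroxy group and is doubly bonded to C1. The formal positive charge is drawn on C7, which keeps its fluorine atom and stands in the ring between the hydroxy-bearing carbon and C9. C9 is now a ring methylene. C2 keeps its phenyl ring and its hydrogen, and it is drawn as a stereocentre with one configuration shown. The phenyl ring itself stays intact from one side of the arrow to the other. How far along the path between these two structures does the saddle point lie?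

Counted from the minimum at the reactant end of the path, the energies are electronic, at B3LYP-D3(BJ)/def2-SVP in the gas phase; how far a bond has come is measured by the share made of its change in Wiberg bond order from end to end of the path. The barrier comes to 22.5 kcal/mol, the reaction energy to +8.0 kcal/mol. The saddle point has C9-C2 at 2.04 Å (bond order 0.48). The 48 steps of its class, computed alike, have a median of 43% for how far the forming bond has come at the saddle point, and eight of ten lie between 32% and 51%; here it is 49%: this step lies inside that span. Up to a reaction energy of -4.2 kcal/mol, their median, these steps make up the half with the lower reaction energies, with saddle points at a median of 36%; the other half at 48%: in this class the bonds have come less far at the saddle points of the steps with the lower reaction energies; this step is of the half with the higher reaction energies. Three classes, computed alike and ordered by their median reaction energies, each with that median and, behind it, the median of how far the bonds have come at its saddle points: 205 steps of the kind a Curtius rearrangement: -47.6 kcal/mol, 34%; 69 steps of the kind a ring closure of an alpha-diazoimine to a 1,2,3-triazole: -21.5 kcal/mol, 20%; this step's own class, 48 steps: -4.2 kcal/mol, 43%. In this step's class the bonds have come within 11 points of the class's median in eight of ten or more of the steps: so much to allow for on a next step of the class; less far the lower that next step's reaction energy. At the more reliable ωB97M-V/def2-TZVP the median reaction energy for the Curtius rearrangement would be about -56 kcal/mol in place of -47.6 kcal/mol.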